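What could the forecaster see? The drawn structures, the bonds that change, the level, the medium and the question asked. What could it not see? Any number of the calculation.

The reaction as drawn is `Fc1ccc([N:5]=[N+:2]=[N-:3])cc1.COC(=O)C[C:8]#[CH:4]>>COC(=O)C[c:8]1[n:3][n:2][n:5](-c2ccc(F)cc2)[cH:4]1`.

As drawn, from left to right, this step is a 1,3-dipolar cycloaddition of an azide to an alkyne.

Partner A is `[N-:3]=[N+:2]=[N:5]c1ccc(F)cc1`, which bears N2, N3 and N5, and partner B is `[CH:4]#[C:8]CC(=O)OC`, which bears C4 and C8. Partner A carries a fluorophenyl ring on N5. Partner B has its triple bond between C4 and C8, with hydrogen on C4 and a methylene group on C8 that leads to the ester group. Two bonds form, N5-C4 and N3-C8. The product carries a five-membered ring.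

How hard should this step be? The forecaster expected a sluggish reaction because the methylene group would keep the ester from activating the alkyne. It reasoned that the fluorine on the ring would only mildly modulate the azide. It guessed a figure for the barrier from that.

How should the two new bonds compare? The forecaster reasoned that N5 would be the more nucleophilic end of the azide. It reasoned that C4 would be the more accessible carbon. Bonding at C8 was thought to suffer from a poorer orbital match. The forecaster concluded that N5-C4 would be the shorter forming bond and N3-C8 the longer at the transition state.

Where on the path should the saddle point lie? The forecaster concluded that the transition state would be central, since both bonds should still be long and the alkyne only modestly bent.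

Now the calculation, and first the height of the climb. Energies are given in electronic energy at ωB97M-V/def2-TZVP//B3LYP-D3(BJ)/def2-SVP in the gas phase and a barrier is counted from the complex of the two partners, unless something else is named. One set of structures, the saddle point and the minima on both sides as optimised at B3LYP-D3(BJ)/def2-SVP, gives a barrier in electronic energy above the complex of the two partners in the gas phase of 21.7 kcal/mol at B3LYP-D3(BJ)/def2-SVP, 22.7 kcal/mol at B3LYP-D3(BJ)/def2-TZVP, 21.0 kcal/mol at PBE0-D3(BJ)/def2-SVP, 26.2 kcal/mol at ωB97X-D/def2-TZVP and 25.0 kcal/mol at ωB97M-V/def2-TZVP. The blind forecast of 25.0 kcal/mol for the barrier in electronic energy above the complex of the two partners at ωB97M-V/def2-TZVP//B3LYP-D3(BJ)/def2-SVP in the gas phase came out exactly right, which counts as a hit.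

What does the whole path look like? Along the path the bonds change in one stage, and the saddle point carries a single imaginary frequency of 389i cm-1. The step as a whole comes with a -68.0 kcal/mol reaction energy in electronic energy between the minima at the two ends of the path at ωB97M-V/def2-TZVP//B3LYP-D3(BJ)/def2-SVP in the gas phase.

Does a surrounding medium move the climb? At B3LYP-D3(BJ)/def2-SVP, in electronic energy, the SMD (solvation model based on density) continuum model of acetonitrile in place of the gas phase raises the barrier, counted from the separated molecules, by 1.3 kcal/mol. At B3LYP-D3(BJ)/def2-SVP, in electronic energy, the SMD (solvation model based on density) continuum model of toluene in place of the gas phase moves the barrier, counted from the separated molecules, by 0.0 kcal/mol: the two values count as about the same.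

Which frontier pairing lies closer in energy? The gap from the HOMO of partner A to the LUMO of partner B at B3LYP-D3(BJ)/def2-SVP, 6.4 eV, is larger than the gap from the HOMO of partner B to the LUMO of partner A at B3LYP-D3(BJ)/def2-SVP, 6.1 eV.

What are the two new bonds like at the saddle point? The optimised structure has N5-C4 measuring 2.20 Å at the transition state. The forecast of 2.15 Å for N5-C4 came out 0.05 Å too short, which counts as a hit. The second new bond appears in the same structure as N3-C8 measuring 2.18 Å. The forecast of 2.30 Å for N3-C8 came out 0.12 Å too long, which counts as a hit. N5-C4 at the transition state, 2.20 Å, and N3-C8, 2.18 Å, are about the same. The path ends with N5-C4 measuring 1.36 Å at the product end of the path and N3-C8 measuring 1.37 Å.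

That leaves the last question: how far has the change gone at the saddle point? By bond order is meant the Wiberg bond order in the IAO basis, by charge the IAO charge, at B3LYP-D3(BJ)/def2-SVP. On charge, partner A has taken up 0.03 e of charge at the transition state, and partner B has given up 0.03 e of charge at the transition state. The new bonds appear as N5-C4 with a bond order of 0.27 at the transition state and N3-C8 with a bond order of 0.29. The old framework of the two partners shows N2-N3 with a bond order of 2.12 and C4-C8 with a bond order of 2.54. The two forming bonds have made 22% of their change in bond order on average. The saddle point also carries a synchronicity of 0.99 at the transition state. The blind forecast that the transition state would be central does not hold: this is an early transition state.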